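`[CH:4]#[N+:3][S-:5].COC[CH:1]=[C:2](C)C>>COC[C@H:1]1[CH:4]=[N:3][S:5][C:2]1(C)C`

`C[C:4]#[N+:3][S-:5].COC[CH:1]=[C:2](C)C>>COC[C@@H:1]1[C:4](C)=[N:3][S:5][C:2]1(C)C`

The two reactions shown share their class: either one, taken from left to right as drawn, is a 1,3-dipolar cycloaddition of a nitrile sulfide to an alkene.

The alkene on the left-hand side is the same molecule in the hydrogen member and the methyl member: C1 bears a methoxymethyl group and one hydrogen atom, C2 bears two methyl groups, and C1-C2 is a double bond. Its partner on the left-hand side is an open chain of C4, N3 and S5, with a triple bond C4-N3, a formal positive charge on N3 and a formal negative charge on S5. On the right-hand side of each reaction stands one neutral molecule with a five-membered ring. The ring runs through C1, C4, N3, S5 and C2. The right-hand side has two new bonds, C4-C1 and S5-C2. C1-C2 drops to a single bond, and C4-N3 is drawn there as a double bond in place of the triple bond. The one group that is changed stands on C4: the hydrogen member has a hydrogen atom there, the methyl member a methyl group. On the left-hand side this group is attached to the end of the chain, on an atom whose bonds change. On the right-hand side it is attached to that same atom, now a ring carbon bonded to C1 and N3.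

Two reaction energies within 1.0 kcal/mol of each other are too close to call; otherwise the more negative one is named as the lower; the four reaction energies are electronic energies, computed for the gas phase; one definition serves both members: right-hand side less left-hand side, taken between the separate, relaxed molecules of the two sides; at neither level is a structure relaxed again: reactants and products stand as optimised at B3LYP-D3(BJ)/def2-SVP.

The hydrogen member has a reaction energy of -47.2 kcal/mol at B3LYP-D3(BJ)/def2-SVP, the methyl member one of -43.9 kcal/mol, so that the hydrogen member lies 3.3 kcal/mol lower.

At B3LYP-D3(BJ)/def2-TZVP the reaction energy of the hydrogen member is -42.9 kcal/mol and that of the methyl member -39.2 kcal/mol; the hydrogen member's reaction energy is the lower of the two, by 3.7 kcal/mol.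

On paper, the methyl member's reaction forwards and the hydrogen member's backwards add up to an exchange, whose energy is the methyl member's reaction energy less the hydrogen member's.

On going from B3LYP-D3(BJ)/def2-SVP to B3LYP-D3(BJ)/def2-TZVP the reaction energy of the hydrogen member shifts by +4.3 kcal/mol, the one of the methyl member by +4.7 kcal/mol; with its sign, the difference is +3.3 kcal/mol before and +3.7 kcal/mol after the change, 0.4 kcal/mol apart.

The count for this class covers 1,143 pairs built from 638 reactions: 0.5 kcal/mol is the median size of a difference's change, 3.6 kcal/mol that of a reaction energy's shift; in eight pairs out of ten the change is 1.1 kcal/mol or less; ranking is possible at B3LYP-D3(BJ)/def2-SVP for 887 pairs: at B3LYP-D3(BJ)/def2-TZVP the ranking comes out the same in 827, opposite in none, too close to call in 60; this pair was itself counted for the class.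

If a further pair from the class is to be judged, take the difference as it stands at B3LYP-D3(BJ)/def2-SVP and use that value at B3LYP-D3(BJ)/def2-TZVP: eight pairs out of ten stay within 1.1 kcal/mol; of the 887 ranked pairs the ranking survives in 827; for a single reaction energy the median shift is 3.6 kcal/mol: at least twice a difference's 0.5 kcal/mol; agreement between the two settings is counted; the accuracy of either level is a separate matter.

This pair: a change of 0.4 kcal/mol in the difference, within the 1.1 kcal/mol that covers eight pairs in ten; and the hydrogen member keeps the lower reaction energy from B3LYP-D3(BJ)/def2-SVP to B3LYP-D3(BJ)/def2-TZVP.

How often such an estimate holds was counted on some computed cases of the class; for further cases it may hold less often.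

With the geometries unchanged, a better level, ωB97M-V/def2-TZVP, gives reaction energies of -53.6 kcal/mol for the hydrogen member and -50.5 kcal/mol for the methyl member.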